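Two cyano groups and an ethyl group sit next to the reacting atoms in `CC[C:9]1=[CH:11][C@H:3]2[CH2:10][CH2:2][C@@H:1]1[C:4](C#N)=[C:7]2C#N>>CC[c:9]1[cH:11][cH:3][c:7](C#N)[c:4](C#N)[cH:1]1.[CH2:10]=[CH2:2]`. The bridgehead C1 is bonded to C9, which bears the ethyl group, and to C4, which bears a cyano group. The bridgehead C3 is bonded to C7, which bears the other cyano group, and to C11, which bears hydrogen. The methylene carbons C2 and C10 form the third bridge between C1 and C3. C3-C10 and C1-C2 are the two bonds that break. C2-C10 rises to a double bond, and C2 and C10 leave as `C=C`. C1, C3, C4, C7, C9 and C11 remain as the ring of `CCc1ccc(C#N)c(C#N)c1`. As drawn, from left to right, this step is a retro-Diels-Alder loss of an alkene from a bicyclooctadiene to an arene.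

How high is the barrier on this path? Does one saddle point keep one number when the kind of energy changes? What do other levels of theory give on the same geometries?

A number needs a convention: barriers are counted from the reactant at its lowest located minimum; unless something else is named they are given in electronic energy, in the gas phase, at ωB97M-V/def2-TZVP//B3LYP-D3(BJ)/def2-SVP. On this footing the calculation arrives at a barrier in electronic energy above the reactant at its lowest located minimum at ωB97M-V/def2-TZVP//B3LYP-D3(BJ)/def2-SVP in the gas phase that comes to 37.2 kcal/mol. The zero-point correction brings a barrier in electronic energy with zero-point energy above the reactant at its lowest located minimum at ωB97M-V/def2-TZVP//B3LYP-D3(BJ)/def2-SVP in the gas phase that comes to 34.3 kcal/mol. Enthalpy comes next, with a barrier in enthalpy above the reactant at its lowest located minimum at ωB97M-V/def2-TZVP//B3LYP-D3(BJ)/def2-SVP in the gas phase that comes to 34.7 kcal/mol. The free energy then stands as a barrier in free energy (harmonic, 1 atm) above the reactant at its lowest located minimum at ωB97M-V/def2-TZVP//B3LYP-D3(BJ)/def2-SVP in the gas phase that comes to 33.8 kcal/mol. The treatment of the low modes enters with a barrier in free energy (low modes after Grimme, 1 atm) above the reactant at its lowest located minimum at ωB97M-V/def2-TZVP//B3LYP-D3(BJ)/def2-SVP in the gas phase that comes to 33.9 kcal/mol. For a free energy of dissolved species, the standard state is the reference concentration at which each species is taken to be present. Under that change of reference, the harmonic treatment yields a barrier in free energy (harmonic, 1 M) above the reactant at its lowest located minimum at ωB97M-V/def2-TZVP//B3LYP-D3(BJ)/def2-SVP in the gas phase that comes to 33.8 kcal/mol. The treatment of the low modes yields a barrier in free energy (low modes after Grimme, 1 M) above the reactant at its lowest located minimum at ωB97M-V/def2-TZVP//B3LYP-D3(BJ)/def2-SVP in the gas phase that comes to 33.9 kcal/mol.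

The next question concerns the level of theory, with the geometries left as they are. Keeping the structures of the saddle point and of the minima on both sides as B3LYP-D3(BJ)/def2-SVP gave them, the barrier in electronic energy above the reactant at its lowest located minimum in the gas phase is 31.3 kcal/mol at B3LYP-D3(BJ)/def2-SVP, 34.7 kcal/mol at M06-2X/6-311+G(d,p), 36.5 kcal/mol at M06-2X/6-31G(d) and 37.2 kcal/mol at ωB97M-V/def2-TZVP. Set against the level that supplied the geometries, in electronic energy in the gas phase, the change from B3LYP-D3(BJ)/def2-SVP to M06-2X/6-311+G(d,p)//B3LYP-D3(BJ)/def2-SVP raises the barrier, counted from the reactant at its lowest located minimum, by 3.4 kcal/mol. In the same comparison, in electronic energy in the gas phase, the change from B3LYP-D3(BJ)/def2-SVP to M06-2X/6-31G(d)//B3LYP-D3(BJ)/def2-SVP raises the barrier, counted from the reactant at its lowest located minimum, by 5.2 kcal/mol.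

Where does the step lead? The step has a reaction energy of 3.4 kcal/mol in electronic energy between the minima at the two ends of the path at ωB97M-V/def2-TZVP//B3LYP-D3(BJ)/def2-SVP in the gas phase. It also has a reaction energy of 0.0 kcal/mol in electronic energy between the minima at the two ends of the path at B3LYP-D3(BJ)/def2-SVP in the gas phase.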